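`C[CH:8]=[N+:9]=[N-:5].CC[C:7](C)=[CH2:2]`

Notes to self: C8-C2 and N5-C7 form, and C8-N9 and C2-C7 each drop to a single bond in `C[CH:8]=[N+:9]=[N-:5].CC[C:7](C)=[CH2:2]>>CC[C@@:7]1(C)[N:5]=[N:9][C@@H:8](C)[CH2:2]1`. As drawn, from left to right, this step is a 1,3-dipolar cycloaddition of a diazo compound to an alkene. The left side holds two molecules. `C[CH:8]=[N+:9]=[N-:5]` is the diazo compound: C8 carries a methyl group and one hydrogen and is bonded to N9, the central nitrogen with the formal plus charge, while N5 at the end has the formal minus charge. `[CH2:2]=[C:7](C)CC` is the alkene: C2 is a methylene end, and C7 carries a methyl group and an ethyl group. The right side is one molecule, `CC[C@:7]1(C)[CH2:2][C@H:8](C)[N:9]=[N:5]1`, a five-membered ring of C7, N5, N9, C8 and C2 with no formal charges. N5 and N9 are joined by a double bond inside that ring. C7 and C8 are both stereocentres, each drawn with a defined configuration. Reaction energies are differences between the separate, relaxed molecules of the two sides; both levels are run on one set of geometries, from B3LYP-D3(BJ)/def2-SVP; the comparison is of electronic energies in the gas phase. This step's reaction energy is -36.6 kcal/mol at B3LYP-D3(BJ)/def2-SVP and -32.4 kcal/mol at B3LYP-D3(BJ)/def2-TZVP: the reaction energy shifts by +4.2 kcal/mol. Within the class, over 719 counted steps, the median shift is +4.7 kcal/mol and eight of ten fall between +3.8 kcal/mol and +6.3 kcal/mol; this step is among those counted and lies inside that span. With a further step of this class in hand, the class's rule gives that step's reaction energy at B3LYP-D3(BJ)/def2-TZVP as the one at B3LYP-D3(BJ)/def2-SVP plus 4.7 kcal/mol, with a margin of 1.6 kcal/mol, as far as that span reaches from the median; such a margin covers the move from one level to the other and says nothing of the error left at the second. Worked on this step, -36.6 kcal/mol plus 4.7 kcal/mol makes -31.9 kcal/mol, against -32.4 kcal/mol at B3LYP-D3(BJ)/def2-TZVP; the two values lie 0.5 kcal/mol apart, inside the margin. On the same geometries the more reliable ωB97M-V/def2-TZVP gives this step a reaction energy of -42.7 kcal/mol.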